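`[H]/N=C/[C:6](N)([C-:9]=[NH2+:1])/[CH:7]=N/[H]`

Here are the bonds to make and break, between C6, C7 and C9, in the step as drawn: `[H]/N=C/[C:6](N)([C-:9]=[NH2+:1])/[CH:7]=N/[H]>>[H]/N=C/[C:6](N)=[C:9](/[CH:7]=N/[H])[NH2:1]`. In this step, as in every member of its class, a carbon-carbon bond forms, a carbon-carbon bond breaks, a carbon-carbon single bond becomes a double bond and a carbon-nitrogen double bond becomes a single bond; the members are steps that start from one molecule, all from a public data set and recomputed here. The class takes in which changing bonds share an atom and leaves out all else in a structure; in size the members go up to 10 non-hydrogen atoms. What is the reactant? It is an open chain, and its centre is C6, a carbon with four single bonds: to an amino nitrogen, to an imine carbon that carries one hydrogen, to C7, and to C9. C7 carries one hydrogen and a double bond to nitrogen, the same kind of arm. And C9? It bears only C6 and the double bond to N1, with a formal negative charge on C9, while N1, with its two hydrogens, carries the formal positive one. Which bonds change? C9-C7 forms and C6-C7 breaks: you are watching C7 with its imine group pass from C6 to C9. C9-N1 drops to a single bond, and C9-C6 rises to a double bond. At the saddle point C6, C7 and C9 form a three-membered ring, and N1 lies outside it. What do you have in the product? A new carbon-carbon double bond and a neutral molecule with formal charges gone; C6 now bears the amino group and the other imine arm, and C9 bears C7 and N1, now an amino group. Electronic energies in the gas phase, barriers from the minimum at the reactant end of the path; both levels on geometries from B3LYP-D3(BJ)/def2-SVP. Between B3LYP-D3(BJ)/def2-SVP and ωB97M-V/def2-TZVP this step's barrier moves by +3.6 kcal/mol: from 17.8 kcal/mol to 21.4 kcal/mol. Eight of ten of the 137 steps of its class computed alike show a move between +1.8 kcal/mol and +5.4 kcal/mol, with a median of +3.5 kcal/mol: this step lies inside that span. For a next step computed alike expect the barrier at ωB97M-V/def2-TZVP within 1.9 kcal/mol of its barrier at B3LYP-D3(BJ)/def2-SVP plus the class's median: it held in eight of ten or more of these steps. Taken as it is, this step's barrier at B3LYP-D3(BJ)/def2-SVP misses the one at ωB97M-V/def2-TZVP by 3.6 kcal/mol; the sum with the median, 21.3 kcal/mol, is 0.1 kcal/mol off, within the allowance. The 137 steps counted include this step.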